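`O=[C:6]=[CH:9]Br.COC(C)=[C:8]=[O:5]`

On C9 sit one hydrogen and one bromine atom, and this carbon is the end carbon of bromoketene, `O=[C:6]=[CH:9]Br`. Its neighbour C6 is the central carbon of that ketene and carries the carbonyl oxygen. C8 bears no group of its own: it is the central carbon of the second molecule, methoxy(methyl)ketene, `COC(C)=[C:8]=[O:5]`, double-bonded to O5 on one side and to the end carbon of this ketene on the other. That end carbon stands next to C8 and bears a methoxy group and a methyl group. So bromoketene brings its central carbon and its end carbon to the reaction, while its partner brings its central carbon and its oxygen.

The equation as drawn is `O=[C:6]=[CH:9]Br.COC(C)=[C:8]=[O:5]>>CO/C(C)=[C:8]1/[C@@H:9](Br)[C:6](=O)[O:5]1`. Two bonds form between the molecules. C9-C8 forms, joining the end carbon of bromoketene to the central carbon of the partner, and C6-O5 forms, joining the central carbon of bromoketene to the oxygen of the partner. In the same step, C9-C6 drops to a single bond and C8-O5 drops to a single bond. The equation states which atoms end up joined and is silent on the timing of these changes.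

The product, `CO/C(C)=[C:8]1\[O:5][C:6](=O)[C@@H:9]1Br`, is a lactone with a four-membered ring of three carbons and one oxygen. Going round that ring, C9 is bonded to C8 and to C6, and O5 closes the circuit between C6 and C8. The bromine and the hydrogen stay on C9, which is a stereocentre as drawn. C6 keeps its carbonyl oxygen and is now the lactone carbonyl carbon, with O5 as the ring oxygen. The methoxy and methyl groups stay together on their carbon, which lies outside the ring and is joined to C8 by a bond drawn double in both the reactant and the product.

This reaction's class has a card, which rests on 44 reactions of our own computing; each is, as drawn, a [2+2] cycloaddition of two ketenes to a 4-alkylidene beta-lactone (the diketene type), and has a path that joins its two ends; all of them pair ketene or a monosubstituted ketene with a disubstituted ketene, come from parent structures in which the group on the end carbon of one ketene and the second group, beside methyl, on the end carbon of the other are varied, and have 8 to 10 non-hydrogen atoms in all. At ωB97M-V/def2-TZVP//B3LYP-D3(BJ)/def2-SVP in the gas phase, all energies are electronic; a barrier counts from the separated molecules. On the card the middle eight tenths of the barriers run from 9.5 kcal/mol to 20.2 kcal/mol, around a median of 15.7 kcal/mol. How far such an estimate carries, the members show: left out in turn and given the median of the others, they are missed by 3.5 kcal/mol on the mean; for 43% of them the estimate lies within two kcal/mol. The card's estimate for this reaction, made without it, comes to 15.5 kcal/mol. The barrier from the calculation itself is 16.3 kcal/mol. Among the card's barriers this one lies inside the span that holds eight of ten. The estimate missed by 0.8 kcal/mol, too low; that is smaller than the card's mean error of 3.5 kcal/mol. At the saddle point, C9-C8: between 1.63 Å and 2.05 Å in eight of ten of the card's reactions, 1.91 Å by the card's estimate, 1.93 Å in the calculation; C6-O5: between 2.18 Å and 2.51 Å in eight of ten of the card's reactions, 2.42 Å by the card's estimate, 2.44 Å in the calculation. The saddle point is early, judged by how far the bond changes have come.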